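`[Rh+2:1]<-1<-2<-3<-4(<-[cH]5[cH]4[cH]1[cH]2[cH-]35)([O:5]C(C(C)(C)C)=[O:6])<-[n:4]1c(c(-c2ccc(F)cc2)nc2cc(c(cc12)C)C)-c1ccnc[cH:3]1`

The organic partner is a quinoxaline with methyl groups on its benzo ring and, on neighbouring carbons of its other ring, a fluorophenyl group and a pyridine ring, and it sits on rhodium through N4, the ring nitrogen beside the carbon that carries the pyridine. Here is the whole step: `[Rh+2:1]<-1<-2<-3<-4(<-[cH]5[cH]4[cH]1[cH]2[cH-]35)([O:5]C(C(C)(C)C)=[O:6])<-[n:4]1c(c(-c2ccc(F)cc2)nc2cc(c(cc12)C)C)-c1ccnc[cH:3]1>>[Rh+2:1]<-1<-2<-3<-4<-5(<-[cH]6[cH-]1[cH]2[cH]3[cH]64)([c:3]1c(ccnc1)-c1[n:4]5c2cc(c(cc2nc1-c1ccc(F)cc1)C)C)<-[O:5]=C([OH:6])C(C)(C)C`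

The origin of the energies and structures is a neural network potential, OrbMol v2.

First job, read the metal: in the starting complex Rh1 carries cyclopentadienyl and pivalate. N4 is on the metal as well, and the pivalate reaches it through O5. After the step the pivalate has become pivalic acid, still on Rh1 through O5.

The change drawn is a metalation of an aromatic carbon by rhodium, with the proton passed to a bound carboxylate.

Which atoms move? By the drawing, Rh1-C3 and H3-O6 form, and C3-H3 breaks. C3 is the pyridine carbon beside the one joined to the quinoxaline, and H3 is the hydrogen it carries.

The drawing leaves some things open. How far is C3 from the metal before the step? At the start C3 touches Rh1, though no bond is drawn. How does that contact tighten along the way? Rh1-C3 is 2.48 Å before the step, 2.18 Å at the saddle point and 2.02 Å after the step. Which form of the pivalate counts as the start? The start is the form with one arm of the carboxylate free, and the cost of getting there from the chelate is not counted.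

Where is H3 along the way? C3-H3 passes from 1.09 Å before the step to 1.30 Å in the transition structure, and H3-O6 runs from 1.35 Å in the transition state to 0.98 Å after the step. How straight is its path between C3 and O6? At the transition state the angle C3-H3-O6 comes to 167°. What happens to the hold of O5 on the metal meanwhile? Rh1-O5 is 2.02 Å before the step, 2.06 Å at the saddle point and 2.13 Å after the step. What about the angles around Rh1? The angle O5-Rh1-C3 measures 99° at the transition state, and the angle N4-Rh1-C3 goes from 77° at the transition state to 78° after the step.

Now the energies. OrbMol v2 approximates ωB97M-V/def2-TZVPD, and a small network taught at that level on similar steps corrected the electronic energies. What charge does the system carry? The whole holds a single positive charge, with no counterion. Barriers count from the starting minimum, as gas-phase electronic energy. The step passes through a saddle point 5.6 kcal/mol above the start. The barrier comes from one initial conformer. The second minimum sits 11.4 kcal/mol below the first, which leaves 17.0 kcal/mol for the reverse step. A caveat to carry along: electronic energies contain no zero-point energy, and a hydrogen moves in this step.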